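`C[Si](C)(C)C/[CH:4]=[CH:6]/[CH2:1][S:7][C:8]#[N:5]`

Looking at the allylic thiocyanate, a methylene group carrying a trimethylsilyl group sits on C4, which is one end of the double bond to C6. C6 is joined to the methylene carbon C1, and C1 carries sulfur S7. S7 is bonded to the nitrile carbon C8, and C8 is triply bonded to N5. Drawn out, the step is `C[Si](C)(C)C/[CH:4]=[CH:6]/[CH2:1][S:7][C:8]#[N:5]>>C[Si](C)(C)C[C@@H:4]([CH:6]=[CH2:1])[N:5]=[C:8]=[S:7]`. As drawn, from left to right, this step is a [3,3]-sigmatropic rearrangement of an allylic cyanate or thiocyanate to an isocyanate or isothiocyanate.

The two drawn sigma changes sit at opposite ends of the allyl unit: the S7-C1 bond breaks and the new N5-C4 bond forms, in the same step. At the saddle point the reacting atoms C1, C6, C4, N5, C8 and S7 form a ring of six atoms. The C6-C4 bond drops to a single bond and the C1-C6 bond rises to a double bond. The N5-C8 bond drops from triple to double, and the C8-S7 bond rises to a double bond. C1 ends up as the methylene end of a new vinyl group on C4. C4 now bears N5 of the isothiocyanate group, that vinyl group, the silyl-bearing methylene and one hydrogen, and it is drawn as a stereocentre.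

The geometries come from B3LYP-D3(BJ)/def2-SVP; the barriers, electronic energies in the gas phase, count from the reactant at its lowest located minimum. Between B3LYP/def2-SVP and B3LYP-D3(BJ)/def2-SVP this step's barrier moves by -0.6 kcal/mol: from 18.4 kcal/mol to 17.8 kcal/mol. The class's own record, 171 steps computed alike: a median move of -1.8 kcal/mol, eight of ten from -2.7 kcal/mol to -0.8 kcal/mol: this step lies over the upper end of that span. The barrier at B3LYP-D3(BJ)/def2-SVP of a next step computed alike is estimated by its barrier at B3LYP/def2-SVP with the class's median added, give or take 1.0 kcal/mol: of the steps counted, eight of ten or more bear that out. Taken as it is, this step's barrier at B3LYP/def2-SVP misses the one at B3LYP-D3(BJ)/def2-SVP by 0.6 kcal/mol; adding the median gives 16.6 kcal/mol and leaves 1.2 kcal/mol: outside the allowance; for this one step adding the median widens the miss. This step does not belong to the 171 steps counted.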